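The forecaster reasoned that the step would be a retro-ene fragmentation run in one pericyclic motion. I start where it started, with the drawing.

The reactant is `[H]/N=C(/C)C(C)(C)C=C=C`. With labels it reads `[H]/N=C(/C)[C:5](C)([CH:4]=[C:6]=[CH2:3])[CH3:7]`. C5 is quaternary. It carries a methyl group, the imine carbon, the allenyl group through C4, and the methyl carbon C7 with H7 on it. The allene runs C4, C6, C3. The products are `C#CC` and `[H]/N=C(/C)C(=C)C`.

I go through the bonds. C3-H7 forms. C7-H7 breaks. C5-C4 breaks. C5-C7 rises to a double bond. C4-C6 rises to a triple bond. C6-C3 drops to a single bond. The six reacting atoms are C3, C6, C4, C5, C7 and H7. That is all the drawing tells me.

Now the forecaster's reasoning toward the barrier. It reasoned that the four groups on the quaternary carbon would favour the cyclic arrangement and weaken the bond to the allenyl group slightly. It thought the imine group would conjugate with the developing double bond and stabilise the path. The forecaster judged the allene a good partner for taking up the hydrogen, and it thought the electrons would shift smoothly into the triple bond. The forecaster argued that a carbon-carbon sigma bond and an unactivated methyl carbon-hydrogen bond would both have to be given up in a single motion. It expected that to be intrinsically demanding, and it expected a barrier above those of hydrogen transfers assisted by a heteroatom.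

Then the geometry. The forecaster assumed that transition states of this type would be fairly synchronous. It expected the breaking carbon-carbon bond to be stretched clearly beyond its normal length. It pictured the hydrogen roughly midway between the carbon that gives it up and the carbon that takes it.

Then the position on the path. The forecaster thought a sigma bond would be traded for a pi bond of comparable strength, and it expected the energy change to tilt the saddle point toward neither end. Its guess was a central transition state.

I turn to the calculation. I begin with geometry. I take the carbon-carbon bond. The optimised reactant has C5-C4 at 1.52 Å at the reactant end of the path. The saddle point shows C5-C4 at 2.17 Å at the transition state. On this distance, the forecast of 2.15 Å for C5-C4 was 0.02 Å too short, which counts as a hit.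

Next the hydrogen. It starts with C7-H7 at 1.10 Å at the reactant end of the path. At the saddle point I find C7-H7 at 1.42 Å at the transition state. The forecast of 1.38 Å for C7-H7 was 0.04 Å too short, which counts as a hit. The other side of the hydrogen is the new bond, and C7-H7 at the transition state, 1.42 Å, is longer than C3-H7, 1.35 Å.

How far has each bond come? I need a convention here: the charges are IAO charges and the bond orders are of Wiberg's kind, in the IAO basis, at B3LYP-D3(BJ)/def2-SVP. For the hydrogen's old bond, C7-H7 stands at 55% of its change in bond order at the transition state. For its new bond, C3-H7 stands at 51% of its change in bond order. For the carbon-carbon bond, C5-C4 stands at 63% of its change in bond order. Over all three, the three forming and breaking bonds have made 56% of their change in bond order on average. The calculation also reports a synchronicity of 0.94 at the transition state, and the path runs in one stage. Where the saddle point lies along the path: the blind forecast that the transition state would be central holds: the saddle point is central.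

What do the charges on the hydrogen do? I set H7 with a charge of 0.14 e at the reactant end of the path beside H7 with a charge of 0.16 e at the transition state.

Now the energies. The convention comes once: the level is ωB97M-V/def2-TZVP//B3LYP-D3(BJ)/def2-SVP in the gas phase and the energies are given in electronic energy, unless something else is named; a barrier is counted from the minimum at the reactant end of the path. I look at the two ends of the path, and between them stands a reaction energy in electronic energy between the minima at the two ends of the path at ωB97M-V/def2-TZVP//B3LYP-D3(BJ)/def2-SVP in the gas phase that comes to 21.8 kcal/mol.

How high is the climb? I check the other functionals on the same geometries. One gives a barrier in electronic energy above the minimum at the reactant end of the path at B3LYP-D3(BJ)/def2-SVP in the gas phase that comes to 56.6 kcal/mol. Another gives a barrier in electronic energy above the minimum at the reactant end of the path at M06-2X/def2-TZVP//B3LYP-D3(BJ)/def2-SVP in the gas phase that comes to 60.6 kcal/mol. The reference level yields a barrier in electronic energy above the minimum at the reactant end of the path at ωB97M-V/def2-TZVP//B3LYP-D3(BJ)/def2-SVP in the gas phase that comes to 62.5 kcal/mol. For the height, the blind forecast of 40.0 kcal/mol for the barrier in electronic energy above the minimum at the reactant end of the path at ωB97M-V/def2-TZVP//B3LYP-D3(BJ)/def2-SVP in the gas phase was 22.5 kcal/mol too low.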